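I start with the drawing. The step is `c1cccc(c1)-c1c[c:7]([O-:6])n(n1)-c1ccncc1.[CH3:3][Cl:2]>>c1(ccncc1)-n1[c:7]([O:6][CH3:3])cc(n1)-c1ccccc1.[Cl-:2]`. O6 carries the negative charge and sits on C7. C7 is a member of a five-membered ring with two adjacent nitrogens. One ring neighbour of C7 is the nitrogen that bears the pyridine ring. The other is a ring carbon with one hydrogen. The phenyl group sits on the next ring carbon, beside the second nitrogen. C3 carries three hydrogens and Cl2. The change drawn is an SN2 attack on an alkyl halide by an aryloxide. Two bonds change as drawn: O6-C3 forms and C3-Cl2 breaks. C3 is the atom they share. In the product, the methyl group sits on O6 and the negative charge sits on the chloride.

Now my questions. How high is the saddle point? Does that number stay put when I change the kind of energy? Does it stay put when I change what I count from? I take them in turn.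

I fix the convention: counting starts at the isolated molecules, in gas-phase electronic energy, unless said otherwise. Behind energies and structures stands a neural network potential named OrbMol v2. The calculation returns a barrier of 10.3 kcal/mol, in electronic energy, above the separated molecules. A single initial conformer lies behind the barrier.

Next, the kind of energy. Free energy (298 K, 1 atm, Grimme's treatment of low modes) in place of electronic energy raises the barrier from the separated molecules by 11.9 kcal/mol. I write down a barrier of 22.2 kcal/mol, in free energy, above the isolated molecules. The treatment of low modes after Grimme places each vibration's entropy between that of a harmonic oscillator and that of a free rotor, the softer vibrations lying closer to the rotor, while zero-point energy and enthalpy stay harmonic.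

My last question is what I count from. Two zeros are on offer: the partners apart, and the partners held as a pair. Here, counting from the two partners' complex instead of the isolated molecules puts 7.9 kcal/mol on the electronic barrier. I note a barrier of 18.2 kcal/mol, in electronic energy, above the partners' complex. For the same zero I also have a barrier of 20.2 kcal/mol, in free energy, above the complex of the two partners. The potential aims to copy ωB97M-V with def2-TZVPD.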